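Take the step `C[c:2]1[n:9][n:4][n:8](-c2cccnc2)[n:7]1>>C[C:2]#[N+:7][N-:8]c1cccnc1.[N:9]#[N:4]` and ask which bonds have to go: C2-N9 breaks and N8-N4 breaks. Is any bond made between atoms that were apart? None is: N4 and N9 are neighbours in the ring, and so are C2 and N7. In the products as drawn, N4-N9 is the triple bond of dinitrogen, and C2-N7 is a triple bond to the carbon that carries the methyl group. The reactant as drawn is a five-membered ring with a methyl group on C2 and a pyridine ring on N8. N8 keeps that pyridine ring, and in the product as drawn it carries the formal negative charge, while N7 carries the formal positive one.

The step drawn here, read from left to right, is a loss of dinitrogen from a 2,5-disubstituted tetrazole to a nitrile imine.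

Where do the structures of the calculation come from? The saddle point and the minima on both sides were optimised at B3LYP-D3(BJ)/def2-SVP in the gas phase, and every other level here is a single point on those structures. Two questions are open. How high is the barrier at that level, and how far does the number differ from level to level?

Barriers are counted from the minimum at the reactant end of the path; unless something else is named they are given in electronic energy, in the gas phase, at B3LYP-D3(BJ)/def2-SVP. At the level of the optimisation, the step has a 37.7 kcal/mol barrier in electronic energy above the minimum at the reactant end of the path at B3LYP-D3(BJ)/def2-SVP in the gas phase. For the two ends of the path you have a reaction energy of 17.0 kcal/mol in electronic energy between the minima at the two ends of the path at B3LYP-D3(BJ)/def2-SVP in the gas phase.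

Now keep the basis set and leave the dispersion term out. What do you get at B3LYP/def2-SVP? The calculation has a 37.6 kcal/mol barrier in electronic energy above the minimum at the reactant end of the path at B3LYP/def2-SVP//B3LYP-D3(BJ)/def2-SVP in the gas phase. Beside it stands a reaction energy of 16.3 kcal/mol in electronic energy between the minima at the two ends of the path at B3LYP/def2-SVP//B3LYP-D3(BJ)/def2-SVP in the gas phase. At B3LYP-D3(BJ)/def2-SVP, in electronic energy, the D3(BJ) dispersion term moves the barrier, counted from the minimum at the reactant end of the path, by 0.1 kcal/mol, which counts as about the same.

What about M06-2X/6-31G(d)? This level gives a 46.3 kcal/mol barrier in electronic energy above the minimum at the reactant end of the path at M06-2X/6-31G(d)//B3LYP-D3(BJ)/def2-SVP in the gas phase. For the ends of the path you read a reaction energy of 21.1 kcal/mol in electronic energy between the minima at the two ends of the path at M06-2X/6-31G(d)//B3LYP-D3(BJ)/def2-SVP in the gas phase. In electronic energy in the gas phase, the change from B3LYP-D3(BJ)/def2-SVP to M06-2X/6-31G(d)//B3LYP-D3(BJ)/def2-SVP raises the barrier, counted from the minimum at the reactant end of the path, by 8.7 kcal/mol.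

Two levels remain, and they share a basis set. Take PBE0-D3(BJ)/def2-TZVP next. Here the step has a 44.0 kcal/mol barrier in electronic energy above the minimum at the reactant end of the path at PBE0-D3(BJ)/def2-TZVP//B3LYP-D3(BJ)/def2-SVP in the gas phase. Its ends are given by a reaction energy of 23.6 kcal/mol in electronic energy between the minima at the two ends of the path at PBE0-D3(BJ)/def2-TZVP//B3LYP-D3(BJ)/def2-SVP in the gas phase. In electronic energy in the gas phase, the change from B3LYP-D3(BJ)/def2-SVP to PBE0-D3(BJ)/def2-TZVP//B3LYP-D3(BJ)/def2-SVP raises the barrier, counted from the minimum at the reactant end of the path, by 6.3 kcal/mol.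

And the last one, ωB97M-V/def2-TZVP? There you find a 45.5 kcal/mol barrier in electronic energy above the minimum at the reactant end of the path at ωB97M-V/def2-TZVP//B3LYP-D3(BJ)/def2-SVP in the gas phase. With it comes a reaction energy of 19.1 kcal/mol in electronic energy between the minima at the two ends of the path at ωB97M-V/def2-TZVP//B3LYP-D3(BJ)/def2-SVP in the gas phase. In electronic energy in the gas phase, the change from B3LYP-D3(BJ)/def2-SVP to ωB97M-V/def2-TZVP//B3LYP-D3(BJ)/def2-SVP raises the barrier, counted from the minimum at the reactant end of the path, by 7.8 kcal/mol.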